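Let us begin with what the forecaster could see: two structures, the bonds that change, the level, the medium and the question. It could see no number of the calculation, neither an energy nor a length. We put the same things on the board, and on the board we write `C1CC1[NH2+:6][BH3-:4].Clc1cccc([N:1]=[CH2:5])c1>>C1CC1[NH:6][BH2:4].Clc1cccc([NH:1][CH3:5])c1`.

As drawn, from left to right, this step is a transfer of two hydrogens from an amine borane to an imine.

Partner A is `[BH3-:4][NH2+:6]C1CC1`, which bears B4, N6, H4 and H6, and partner B is `[CH2:5]=[N:1]c1cccc(Cl)c1`, which bears N1 and C5.

Let us read the drawing slowly. Partner A carries a formal plus on N6 and a formal minus on B4. H4 sits on boron, and H6 sits on N6, which also bears the cyclopropyl ring. C5 is the methylene end of the imine, and N1 bears the chlorinated aryl ring. B4-H4 breaks and H4-C5 forms. H6-N6 breaks and H6-N1 forms. C5-N1 drops to a single bond.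

Now the reasoning that came from those structures alone. The forecaster reasoned that H4 should be strongly hydridic and that C5 should be electrophilic. It reasoned that H6 should be only moderately acidic. The forecaster argued that N1 should be a weak base because the aryl ring would pull electron density from it. The forecaster expected the transfer of H4 to run ahead of the transfer of H6. It expected B4-H4 to be noticeably stretched at the transition state and H6-N1 to be still long. It pictured H6 still closer to N6 than to N1. The forecaster thought the cyclopropyl group would do little to the acidity of H6. It reasoned that the chloroaryl group should help C5 accept hydride and hinder N1 in taking up a proton, and that these effects should roughly cancel in the barrier. The forecaster judged that neither substituent should push the barrier above the separated molecules away from an ordinary value. The forecaster pictured a central transition state along the hydride coordinate.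

Now we turn to the calculation, one item at a time. The setting, unless another is named: electronic energy, ωB97M-V/def2-TZVP//B3LYP-D3(BJ)/def2-SVP, the gas phase, with a barrier measured from the separated molecules.

How high is the climb? The calculation gives an 8.2 kcal/mol barrier above the separated molecules, in electronic energy at ωB97M-V/def2-TZVP//B3LYP-D3(BJ)/def2-SVP in the gas phase.

The blind forecast of 22.0 kcal/mol for the barrier in electronic energy above the separated molecules at ωB97M-V/def2-TZVP//B3LYP-D3(BJ)/def2-SVP in the gas phase lies 13.8 kcal/mol over the calculated value.

Across the whole step we note a reaction energy that comes to -34.4 kcal/mol between the separate, relaxed molecules of the two sides, in electronic energy at ωB97M-V/def2-TZVP//B3LYP-D3(BJ)/def2-SVP in the gas phase.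

What does each partner pay at the top of the climb? The electronic distortion energy of partner B at B3LYP-D3(BJ)/def2-SVP in the gas phase, 12.0 kcal/mol, is smaller than that of partner A, 21.1 kcal/mol. Opposite these two terms on the board we write an electronic interaction energy of -33.2 kcal/mol between the two distorted partners at the transition state at B3LYP-D3(BJ)/def2-SVP in the gas phase.

The top itself is a saddle point with a single imaginary frequency of 738i cm-1, and the path runs in one stage.

Now the geometry, starting on the boron side. The optimised structures have B4-H4 at 1.23 Å at the reactant end of the path and B4-H4 at 1.40 Å at the transition state.

The forecast of 1.40 Å for B4-H4 is exactly the calculated value and counts as a hit.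

On the side of the imine nitrogen we write H6-N1 at 1.01 Å at the product end of the path beside H6-N1 at 1.49 Å at the transition state.

The forecast of 1.55 Å for H6-N1 is 0.06 Å longer than the calculated value and counts as a hit.

Two lengths remain for the board. One pair is H6-N6 at 1.04 Å at the reactant end of the path and H6-N6 at 1.14 Å at the transition state. The other pair is H4-C5 at 1.11 Å at the product end of the path and H4-C5 at 1.38 Å at the transition state.

We turn to the look of the transition state, and we need a scheme for that. The bond orders are of Wiberg's kind, in the IAO basis and the charges are IAO charges, at B3LYP-D3(BJ)/def2-SVP.

Where has the charge gone? Partner A has given up 0.26 e of charge at the transition state, and partner B has taken up 0.26 e of charge at the transition state. On the boron we go from -0.36 e on B4 at the reactant end of the path to -0.18 e on B4 at the transition state. On the imine nitrogen we go from -0.24 e on N1 at the reactant end of the path to -0.39 e on N1 at the transition state.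

Then the bonds themselves. The bond order of B4-H4 at the transition state, 0.49, is smaller than that of H6-N6, 0.61. The bond order of H6-N1 at the transition state, 0.28, is smaller than that of H4-C5, 0.45.

How far has each of them come? B4-H4 has covered 49% of the way to its product bond order at the transition state, and H4-C5 has covered 47% of the way to its product bond order. H6-N6 has covered 26% of the way to its product bond order, and H6-N1 has covered 25% of the way to its product bond order. The four as a set show a synchronicity of 0.79 at the transition state. On average the four forming and breaking bonds stand at 37% of their change in bond order at the transition state.

The blind forecast that the transition state would be central does not hold: this is an early transition state.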